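Two bonds have to break in `C[n:6]1[n:9][n:7][c:1](-c2ccccc2[N+](=O)[O-])[n:2]1>>C[N-:6][N+:2]#[C:1]c1ccccc1[N+](=O)[O-].[N:9]#[N:7]`, C1-N7 and N6-N9, and no pair of atoms gets a new bond. The step drawn here, read from left to right, is a loss of dinitrogen from a 2-substituted tetrazole to a nitrile imine. Start with the reactant, `C[n:6]1[n:9][n:7][c:1](-c2ccccc2[N+](=O)[O-])[n:2]1`. Its ring has five atoms, four nitrogens and one carbon: from N6 the ring runs through N9, N7, C1 and N2, and N2 closes back onto N6. C1 is the only carbon of that ring and bears the aryl group, a phenyl ring with a nitro group ortho to the attachment point. N6 bears the methyl group. N2, N7 and N9 carry no substituent, and the ring atoms carry no formal charge as drawn. Cutting C1-N7 and N6-N9 opens the ring at two places and frees the adjacent pair N9 and N7 as `[N:9]#[N:7]`. N9-N7 is drawn as a triple bond in that small molecule. The other product is `C[N-:6][N+:2]#[C:1]c1ccccc1[N+](=O)[O-]`, an open chain that reads methyl, N6, N2, C1, aryl. C1-N2 is drawn as a triple bond there. N2 carries a formal plus charge and N6 a formal minus charge, and these two charges cancel across the chain. All barriers rest on electronic energies from B3LYP-D3(BJ)/def2-SVP; as its zero a barrier has the reactant at its lowest located minimum; every structure stays as optimised in the gas phase; a solvent model changes the energy alone. This step's barrier is 42.7 kcal/mol in the gas phase and 46.3 kcal/mol in a conductor-like polarizable continuum model of acetonitrile: a change of +3.6 kcal/mol. Across the 274 steps counted in this class, eight of ten shifts lie from +1.0 kcal/mol to +3.6 kcal/mol, around a median of +3.0 kcal/mol; this step is one of the counted; it lies at the upper edge of that span. If a further step of this class is in question, the class's rule gives that step's barrier in the conductor-like model of acetonitrile as the one in the gas phase plus 3.0 kcal/mol, in most cases within 2.0 kcal/mol (so far does the span reach from its median); the margin tells how well the one medium's barrier can stand in for the other's, nothing on the continuum model's accuracy; the margin of this class is larger than half of its median shift (2.0 kcal/mol against 3.0 kcal/mol): in eight of ten counted steps the barrier shifts the same way, by +1.0 kcal/mol at one end and +3.6 kcal/mol at the other. For the step at hand, 42.7 kcal/mol plus 3.0 kcal/mol gives 45.7 kcal/mol; computed in the conductor-like model of acetonitrile, the barrier is 46.3 kcal/mol; the two lie 0.6 kcal/mol apart, inside the margin; without the 3.0 kcal/mol of the rule the gap is 3.6 kcal/mol.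

How often such an estimate holds was counted on some computed cases of the class; for further cases it may hold less often.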